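`CN1[CH2:1][C:9](c2cc(F)cc(F)c2)=[C:6](C)[CH2:3]1`

Student: How high is the barrier for this step, and how far does the number differ from level to level?

Tutor: Start with the groups on the reacting atoms. C1 and C3 are the two ring carbons bonded to the nitrogen, and that nitrogen carries a methyl group. H1 sits on C1 and H3 on C3. C1 is joined to C9, which bears the difluorophenyl group. C3 is joined to C6, which bears a methyl group. C9 and C6 share the double bond of the ring as drawn.

The step reads `CN1[CH2:1][C:9](c2cc(F)cc(F)c2)=[C:6](C)[CH2:3]1>>Cn1[cH:1][c:9](-c2cc(F)cc(F)c2)[c:6](C)[cH:3]1.[H][H]`. H1-C1 and C3-H3 break, and H1-H3 forms. The step drawn here, read from left to right, is a loss of dihydrogen from a five-membered ring (a 1,4-elimination across the ring).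

The saddle point and the minima on both sides were optimised at B3LYP-D3(BJ)/def2-SVP, and every other level is a single point on those geometries. The level is B3LYP-D3(BJ)/def2-SVP in the gas phase and the energies are given in electronic energy, unless something else is named; a barrier is counted from the reactant at its lowest located minimum.

So how high is the barrier at the level of the geometries? The step has a barrier in electronic energy above the reactant at its lowest located minimum at B3LYP-D3(BJ)/def2-SVP in the gas phase that comes to 45.6 kcal/mol. What do the other levels give? Two of them share the basis set of that level. One yields a barrier in electronic energy above the reactant at its lowest located minimum at B3LYP/def2-SVP//B3LYP-D3(BJ)/def2-SVP in the gas phase that comes to 47.1 kcal/mol. The other yields a barrier in electronic energy above the reactant at its lowest located minimum at PBE0-D3(BJ)/def2-SVP//B3LYP-D3(BJ)/def2-SVP in the gas phase that comes to 44.7 kcal/mol. The remaining three levels use other basis sets. Here the calculation has a barrier in electronic energy above the reactant at its lowest located minimum at ωB97X-D/def2-TZVP//B3LYP-D3(BJ)/def2-SVP in the gas phase that comes to 49.3 kcal/mol. Its neighbour with the same basis set comes out with a barrier in electronic energy above the reactant at its lowest located minimum at ωB97M-V/def2-TZVP//B3LYP-D3(BJ)/def2-SVP in the gas phase that comes to 48.0 kcal/mol. The last level yields a barrier in electronic energy above the reactant at its lowest located minimum at M06-2X/6-311+G(d,p)//B3LYP-D3(BJ)/def2-SVP in the gas phase that comes to 49.2 kcal/mol.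

Now the two ends of the path: what separates the ring on the left from the ring and the dihydrogen on the right? The level of the geometries has a 5.6 kcal/mol reaction energy in electronic energy between the separate, relaxed molecules of the two sides at B3LYP-D3(BJ)/def2-SVP in the gas phase. In the order used above, next comes a 3.5 kcal/mol reaction energy in electronic energy between the separate, relaxed molecules of the two sides at B3LYP/def2-SVP//B3LYP-D3(BJ)/def2-SVP in the gas phase. Then stands an 8.7 kcal/mol reaction energy in electronic energy between the separate, relaxed molecules of the two sides at PBE0-D3(BJ)/def2-SVP//B3LYP-D3(BJ)/def2-SVP in the gas phase. The next entry is a 7.8 kcal/mol reaction energy in electronic energy between the separate, relaxed molecules of the two sides at ωB97X-D/def2-TZVP//B3LYP-D3(BJ)/def2-SVP in the gas phase. Beside it stands a 7.6 kcal/mol reaction energy in electronic energy between the separate, relaxed molecules of the two sides at ωB97M-V/def2-TZVP//B3LYP-D3(BJ)/def2-SVP in the gas phase. The series closes with a 6.9 kcal/mol reaction energy in electronic energy between the separate, relaxed molecules of the two sides at M06-2X/6-311+G(d,p)//B3LYP-D3(BJ)/def2-SVP in the gas phase.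

How large is each difference, measured from the level of the geometries? Take the dispersion term on its own to begin with: at B3LYP-D3(BJ)/def2-SVP, in electronic energy, the D3(BJ) dispersion term lowers the barrier, counted from the reactant at its lowest located minimum, by 1.5 kcal/mol. Among the levels with the shared basis set, going from B3LYP-D3(BJ)/def2-SVP to PBE0-D3(BJ)/def2-SVP//B3LYP-D3(BJ)/def2-SVP, in electronic energy in the gas phase, moves the barrier, counted from the reactant at its lowest located minimum, by 0.8 kcal/mol, which counts as about the same. Turning to the remaining three, going from B3LYP-D3(BJ)/def2-SVP to ωB97X-D/def2-TZVP//B3LYP-D3(BJ)/def2-SVP, in electronic energy in the gas phase, raises the barrier, counted from the reactant at its lowest located minimum, by 3.7 kcal/mol. With its neighbour, going from B3LYP-D3(BJ)/def2-SVP to ωB97M-V/def2-TZVP//B3LYP-D3(BJ)/def2-SVP, in electronic energy in the gas phase, raises the barrier, counted from the reactant at its lowest located minimum, by 2.5 kcal/mol. For the last of them, going from B3LYP-D3(BJ)/def2-SVP to M06-2X/6-311+G(d,p)//B3LYP-D3(BJ)/def2-SVP, in electronic energy in the gas phase, raises the barrier, counted from the reactant at its lowest located minimum, by 3.7 kcal/mol.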